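`c1ccc([C:3]#[N+:2][CH2-:5])cc1.C[C:8]#[CH:9]>>C[C:8]1=[CH:9][CH2:5][N:2]=[C:3]1c1ccccc1`

`C[C:3]#[N+:2][CH2-:5].C[C:8]#[CH:9]>>C[C:3]1=[N:2][CH2:5][CH:9]=[C:8]1C`

Taken from left to right as drawn, each of the two reactions is a 1,3-dipolar cycloaddition of a nitrile ylide to an alkyne.

One group is swapped between the two: the phenyl member carries a phenyl group on C3, and the methyl member carries a methyl group there. On the left-hand side of each reaction stand two molecules. One is the nitrile ylide, a chain of C3, N2 and C5, with a carbon-nitrogen triple bond at C3, a positive formal charge on N2 and a negative formal charge on the methylene end, C5. The other is propyne, whose triple bond is C8-C9, with a methyl group on C8 and a hydrogen on C9. On the right-hand side stands one neutral molecule, a five-membered ring of C3, N2, C5, C9 and C8. Two bonds are new in both members: C3-C8 and C5-C9. What is gone is one of the three bonds in each triple bond: C8-C9 is a double bond on the right-hand side, and the carbon-nitrogen triple bond is a double bond in the ring as well. The swapped group sits directly on C3, an atom whose bonds change, on both sides: on the left-hand side at the end of the ylide, on the right-hand side on the ring carbon joined to C8.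

Reactants and products keep the structures optimised at B3LYP-D3(BJ)/def2-SVP, at whichever level their energy is computed; right-hand side less left-hand side, taken between the separate, relaxed molecules of the two sides: that is either member's reaction energy; what is compared throughout is the electronic reaction energy in the gas phase; a difference of 1.0 kcal/mol or less is too close to call; above that, the lower reaction energy is the more negative or less positive one.

The reaction energies at B3LYP-D3(BJ)/def2-SVP are -90.3 kcal/mol (the phenyl member) and -92.4 kcal/mol (the methyl member), so that the methyl member lies 2.1 kcal/mol lower.

The phenyl member's reaction energy at ωB97M-V/def2-TZVP amounts to -93.5 kcal/mol, the methyl member's to -95.9 kcal/mol; the difference comes to 2.4 kcal/mol, and the lower value belongs to the methyl member.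

The methyl member's reaction energy less the phenyl member's equals the energy of an exchange on paper, in which the methyl member's reaction runs forwards and the phenyl member's backwards.

The shifts from B3LYP-D3(BJ)/def2-SVP to ωB97M-V/def2-TZVP are -3.2 kcal/mol (the phenyl member) and -3.5 kcal/mol (the methyl member): the difference goes from -2.1 kcal/mol to -2.4 kcal/mol, a change of 0.3 kcal/mol.

In this class, where 330 pairs of 305 reactions are counted, by size, reaction energies shift by 2.9 kcal/mol in the median and differences change by 0.4 kcal/mol; eight in ten differences change by no more than 0.7 kcal/mol; ranking is possible at B3LYP-D3(BJ)/def2-SVP for 193 pairs: at ωB97M-V/def2-TZVP the ranking comes out the same in 174, opposite in none, too close to call in 19; this pair was itself counted for the class.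

For one more pair from the class, carry the difference at B3LYP-D3(BJ)/def2-SVP over unchanged; eight times out of ten the difference at ωB97M-V/def2-TZVP lies within 0.7 kcal/mol of that; in 174 of the 193 ranked pairs the lower member stays the same; a difference changes by 0.4 kcal/mol in the median, a reaction energy on its own shifts by 2.9 kcal/mol: at least twice as much; the 0.7 kcal/mol reflects how the differences scatter, not how accurate either level is.

Carried over unchanged, this pair's difference would be off by 0.3 kcal/mol, within the 0.7 kcal/mol allowed; the ranking is the same both times: the methyl member lies lower at B3LYP-D3(BJ)/def2-SVP and at ωB97M-V/def2-TZVP.

How often such an estimate holds was counted on some computed cases of the class; for further cases it may hold less often.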